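Student: When a paper quotes a barrier for ammonia adding across a nitroso group, how much does that number depend on the level chosen?

Tutor: Let us begin with the bonds. In `NC(O)C(=O)[N:9]=[O:2].[NH3:6]>>NC(O)C(=O)[N:9]([OH:2])[NH2:6]` two bonds are made: N9-N6 forms, and O2-H6 forms. One bond of ammonia is given up: N6-H6 breaks. The double bond N9-O2 drops to a single bond. The nitroso compound is `NC(O)C(=O)[N:9]=[O:2]`, where N9 carries the acyl carbon on one side and O2 on the other. Ammonia brings N6 and H6. The product is `NC(O)C(=O)[N:9]([NH2:6])[OH:2]`, in which N9 holds the new amino group and a hydroxyl group.

Now look at which atoms take part. N9, O2, H6 and N6 are all that is needed, and at the saddle point these reacting atoms form a ring of four atoms. The hydrogen passes from N6 to O2 in the same step in which N6 becomes attached to N9.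

How high is the climb to that ring? And how does the answer move when the same structures are handed to another functional or another basis set? Before any energy, the convention: the level is B3LYP-D3(BJ)/def2-SVP in the gas phase and the energies are given in electronic energy, unless something else is named; a barrier is counted from the separated molecules. The saddle point and the minima on both sides were optimised there, and every other level is a single point on those structures.

For the geometry's own level the calculation gives a barrier of 16.5 kcal/mol in electronic energy above the separated molecules at B3LYP-D3(BJ)/def2-SVP in the gas phase. Keep the functional and the basis set and ask what the dispersion term contributes: at B3LYP-D3(BJ)/def2-SVP, in electronic energy, the D3(BJ) dispersion term lowers the barrier, counted from the separated molecules, by 3.0 kcal/mol. With that term left out, the calculation gives a barrier of 19.4 kcal/mol in electronic energy above the separated molecules at B3LYP/def2-SVP//B3LYP-D3(BJ)/def2-SVP in the gas phase.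

Next comes a different functional with a different basis set, where the calculation gives a barrier of 20.2 kcal/mol in electronic energy above the separated molecules at M06-2X/def2-TZVP//B3LYP-D3(BJ)/def2-SVP in the gas phase. Against the geometry's own level, going from B3LYP-D3(BJ)/def2-SVP to M06-2X/def2-TZVP//B3LYP-D3(BJ)/def2-SVP, in electronic energy in the gas phase, raises the barrier, counted from the separated molecules, by 3.7 kcal/mol.

The third functional uses that same basis set, and here the calculation gives a barrier of 21.4 kcal/mol in electronic energy above the separated molecules at ωB97M-V/def2-TZVP//B3LYP-D3(BJ)/def2-SVP in the gas phase. As for its shift, going from B3LYP-D3(BJ)/def2-SVP to ωB97M-V/def2-TZVP//B3LYP-D3(BJ)/def2-SVP, in electronic energy in the gas phase, raises the barrier, counted from the separated molecules, by 4.9 kcal/mol.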